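Which bonds have to be made and which broken, and between which labelled atoms? Read them off the reaction as drawn: `N#C[C:4]1=[CH:9][CH:6]=[CH:3]C1.N#C[C:7]#[CH:5]>>N#C[C@:4]12C[C@H:3]([CH:6]=[CH:9]1)[CH:5]=[C:7]2C#N`. As drawn, from left to right, this step is a Diels-Alder reaction with an alkyne as the dienophile.

On the left you have two molecules. One of them, `N#C[C:4]1=[CH:9][CH:6]=[CH:3]C1`, is a five-membered carbon ring with two double bonds in it, C4-C9 and C6-C3, and a cyano group on C4. The other, `[CH:5]#[C:7]C#N`, is a short alkyne: C7-C5 is its triple bond, C7 bears a cyano group and C5 bears a hydrogen. On the right you have one molecule, `N#CC1=C[C@H]2C=C[C@]1(C#N)C2`, a bicycle: a six-membered ring spanned by a one-carbon bridge, with a double bond on each of its two sides.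

What is new on the right? Two bonds form, C4-C7 and C3-C5, and no bond breaks. And what becomes of the multiple bonds you started with? C4-C9 drops to a single bond, and so does C6-C3. C9-C6 rises to a double bond. C7-C5 drops to a double bond.

What sits at the reacting atoms? C4 and C7 each bear a cyano group, so the new bond C4-C7 joins two carbons that both carry one. C3 and C5 each bear one hydrogen, and the new bond C3-C5 joins those two.

Both reaction energies are taken between the separate, relaxed molecules of the two sides, the reactant side's energy being taken off the product side's; throughout this class two molecules become one; a single level serves throughout, B3LYP-D3(BJ)/def2-SVP in the gas phase, for geometries and harmonic frequencies too. For this step the calculation gives a reaction energy of -30.3 kcal/mol in electronic energy and of -26.1 kcal/mol with zero-point energy: its correction is +4.2 kcal/mol. Every vibration keeps some energy even at absolute zero, its zero-point energy; one molecule made from two has more vibrations than the two had together. Class aside, over 22,029 computed steps in which two molecules become one, none larger than 28 non-hydrogen atoms, the corrections have their median at +4.5 kcal/mol; +3.4 kcal/mol to +5.6 kcal/mol holds four in five; so a step of no known class is estimated by its electronic reaction energy plus 4.5 kcal/mol, with 1.1 kcal/mol as the margin. That count is mostly of cycloadditions, though, and a whole class of any kind can lie outside its margin. Set apart as this class, 121 counted steps show a median correction of +4.5 kcal/mol, with +3.7 kcal/mol to +5.2 kcal/mol for four in five; the step told here stands inside that range. The finer rule puts the reaction energy with zero-point energy of a further step of the class at its electronic reaction energy plus 4.5 kcal/mol, margin 0.8 kcal/mol, as far as that range reaches from the median; it is the correction's spread that the margin measures: how accurate the reaction energy is at this level is another matter. Worked on this step, the rule by the count of molecules gives -25.8 kcal/mol; computed: -26.1 kcal/mol; 0.3 kcal/mol apart, inside the count's margin of 1.1 kcal/mol. With the class known, -30.3 kcal/mol plus 4.5 kcal/mol comes to -25.8 kcal/mol, which leaves 0.3 kcal/mol to the computed -26.1 kcal/mol, inside the class's margin of 0.8 kcal/mol; of the two rules neither lands nearer.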